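`CS[C:9](=[S:7])[O:8][CH2:6]/[CH:2]=[CH:4]/C1CCCC1`

Two bonds have to be made or broken here: S7-C4 has to form and O8-C6 has to break, in `CS[C:9](=[S:7])[O:8][CH2:6]/[CH:2]=[CH:4]/C1CCCC1>>CS[C:9]([S:7][C@@H:4](C1CCCC1)[CH:2]=[CH2:6])=[O:8]`. The step drawn here, read from left to right, is a [3,3] rearrangement of an O-allylic thiono compound to the S-allylic thiolo compound, drawn as one step.

Start with what the drawing shows. C9 carries the methylthio group, the sulfur S7 and the oxygen O8. O8 holds the methylene carbon C6, C6 is joined to C2, and C2 is double-bonded to C4. C4 carries the cyclopentyl ring. The new bond reaches from the sulfur to the ring-bearing end of the alkene, and the old one leaves the methylene end. Comparing the two sides of the drawing, other bonds have to shift as well: C9-O8 rises to a double bond and S7-C9 drops to a single bond, while C6-C2 rises to a double bond and C2-C4 drops to a single bond.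

To keep track of these changes, by bond order is meant the Wiberg bond order in the IAO basis, by charge the IAO charge, at B3LYP-D3(BJ)/def2-SVP. That leaves some practical questions. Does the sulfur reach C4 while O8-C6 is still intact, or does the oxygen let go of C6 sooner? Is there a stop along the way? How high is the climb?

At the transition state the reacting atoms form a ring of six atoms, in a boat shape. The optimised structure has lengths of 2.66 Å for S7-C4 and 1.99 Å for O8-C6 at the transition state. For scale, the breaking bond starts from an O8-C6 distance of 1.45 Å at the reactant end of the path, and the new bond finishes with an S7-C4 distance of 1.86 Å at the product end of the path.

Which of the two has come further? At the saddle point the calculation has S7-C4 with a bond order of 0.27 at the transition state and O8-C6 with a bond order of 0.35. S7-C4 has covered 28% of the way to its product bond order, and O8-C6 has covered 60% of the way to its product bond order. Along the path S7-C4 lags behind O8-C6. Even so, along the path the bonds change in one stage. The two forming and breaking bonds have made 44% of their change in bond order on average at the transition state, and this is a central transition state.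

The bonds in between are also on their way, with C9-O8 with a bond order of 1.48 at the transition state and S7-C9 with a bond order of 1.35 around C9. Along the carbon chain the saddle point has C6-C2 with a bond order of 1.42 and C2-C4 with a bond order of 1.48.

What happens to the charge on O8 as its bond to C6 stretches? The oxygen goes from a charge of -0.30 e on O8 at the reactant end of the path to a charge of -0.40 e on O8 at the transition state.

Now the energies: unless the sentence names something else, read every energy as electronic energy at ωB97M-V/def2-TZVP on geometries from B3LYP-D3(BJ)/def2-SVP in the gas phase and every barrier as measured from the reactant at its lowest located minimum. How much does the rearrangement cost to get over the top? The calculation gives a barrier of 29.4 kcal/mol at ωB97M-V/def2-TZVP//B3LYP-D3(BJ)/def2-SVP in the gas phase, in electronic energy, above the reactant at its lowest located minimum. And where does the step end? It finishes with a -12.7 kcal/mol reaction energy at ωB97M-V/def2-TZVP//B3LYP-D3(BJ)/def2-SVP in the gas phase, in electronic energy, between the reactant and the product, each at its lowest located minimum.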